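The forecaster looked at `[OH:3][C@@H]1[C@@H]([C@H](C)N=C1)O.[n+:1]1([C:9](C)=O)ccc(cc1)N(C)C.[O-:5]C(=O)C>>[C:9](C)([O:3][C@@H]1[C@H](O)[C@@H](N=C1)C)=O.C(C)([OH:5])=O.c1[n:1]ccc(N(C)C)c1` and reasoned that the acetyl dimethylaminopyridinium should be a very strong acylating agent with a neutral, excellent leaving group. What happens here is an acyl transfer from an acyl pyridinium ion to an alcohol, with a carboxylate taking the proton. The substrate is a five-membered ring that holds one nitrogen, a carbon-nitrogen double bond, a methyl group and two hydroxyl groups. O3 belongs to the hydroxyl group on the ring carbon next to the doubly bonded carbon, and H3 is its hydrogen. The acetyl carbon C9 of the pyridinium is bonded to the ring nitrogen N1, which bears the formal positive charge. The acetate bears a formal negative charge on O5. In the products C9 is bonded to O3, the former H3 is bonded to O5, and N1 is neutral.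

In the gas phase acetate should be a strong base. The forecaster reasoned that the hydroxyl group would become alkoxide-like as it neared C9. It expected the amino group to temper the electrophilicity at C9. The forecaster thought that charge attraction would stabilise the ion pair and limit its reactivity. It argued that charge neutralisation would supply a large driving force. Some cost should remain for reorganising the cluster and for bending the acyl group out of conjugation. The forecaster concluded that the barrier should be low despite that cost. The forecaster judged the alcohol to be much less acidic than acetic acid in the gas phase. It inferred that proton transfer should outpace heavy-atom bond formation. H3 should lie largely on O5 at the saddle point, with H3-O5 only modestly longer than a normal hydroxyl bond. The forecaster pictured O3-C9 as well advanced but long at that point, with a nearly alkoxide oxygen meeting the carbonyl carbon.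

OrbMol v2 (a neural network potential) yielded the energies and geometries. The potential imitates ωB97M-V/def2-TZVPD. The electronic energies were corrected by a small network trained on related steps at the potential's target DFT level. Counting starts at the path's first minimum, in gas-phase electronic energy; at the reactant end the molecules form one complex. For the energy of the whole step, the calculation returns an energy of reaction of -10.3 kcal/mol between the minima at either end, with the products still together as one complex. The step has a barrier of 13.9 kcal/mol, and the blind forecast of 8.0 kcal/mol for the barrier lies 5.9 kcal/mol under the calculated value. The barrier is counted from a single conformer and arrangement of the partners, and a lower one may exist.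

The geometry comes next. The Wiberg bond orders are those of GFN2-xTB. The reactants show C9-N1 of length 1.46 Å at the reactant end and an O3-H3 distance of 0.99 Å at the reactant end. The two bonds that break measure a C9-N1 distance of 1.51 Å in the transition structure and an O3-H3 distance of 1.11 Å at the saddle point. The same structure carries a C9-N1 bond order of 0.86 and an O3-H3 bond order of 0.53.

Now the new bond to the acetyl carbon. In the product O3 carries the acetyl group, with O3-C9 at 1.35 Å at the end of the path. The optimised transition state has an O3-C9 bond order of 0.27. Its geometry shows an O3-C9 length of 2.02 Å at the transition state, and the forecast of 1.75 Å for O3-C9 is 0.27 Å shorter than the calculated value.

The proton remains. In the product O5 carries the former H3, with H3-O5 at 0.98 Å at the product end. The computed transition state has an H3-O5 bond order of 0.30 at the saddle point. That structure also shows an H3-O5 separation of 1.32 Å in the transition structure. The forecast of 1.10 Å for H3-O5 is 0.22 Å shorter than the calculated value. Zero-point energy is not part of the electronic energies, while a hydrogen moves in this step. A hydrogen bond that is not drawn joins a hydroxyl hydrogen of the substrate that stays on its atom to O5 at the start. Not drawn is a hydrogen bond at the transition state and at the end, from a hydroxyl hydrogen that stays on its atom to a carbonyl oxygen. At the end of this path the pyridine has left the carbon; a shallow tetrahedral adduct on the way is not ruled out at the reference level.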